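Bonds to make and break: in `C[N@+:4](c1ccc(F)cc1)([CH2:5][C:6]#[CH:1])[O-:8]>>C[N:4](c1ccc(F)cc1)[O:8][CH:1]=[C:6]=[CH2:5]`, C1-O8 forms and C5-N4 breaks. I read the left side now. N4 carries a formal plus charge and four groups: a methyl group, a fluorophenyl ring, O8 with its formal minus charge, and a three-carbon chain attached through C5. That chain runs C5, C6, C1, with a triple bond between C6 and C1 and a terminal hydrogen on C1.

Now the right side. N4 is neutral and keeps its methyl group, its ring and O8. O8 now also holds C1. The chain has changed its point of attachment from one end to the other. C1, C6 and C5 make an allene with a methylene end at C5. Along the chain, C1-C6 drops to a double bond and C6-C5 rises to a double bond.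

As drawn, from left to right, this step is a [2,3] shift of propargylamine N-oxides to O-allenyl hydroxylamines.

Three things are open. How high is the saddle point between these two ends? From which starting point is that height counted? How far does the number move when the method changes on the same geometries?

I need an energy now. Unless something else is named, an energy here is an electronic energy at ωB97M-V/def2-TZVP on geometries from B3LYP-D3(BJ)/def2-SVP in the gas phase and a barrier is counted from the reactant at its lowest located minimum. The climb to the saddle point comes out as a 23.1 kcal/mol barrier above the reactant at its lowest located minimum, in electronic energy at ωB97M-V/def2-TZVP//B3LYP-D3(BJ)/def2-SVP in the gas phase.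

Now the zero. The minimum at the reactant end of the path is a starting point of its own. Counted from it, the same saddle point carries a 21.6 kcal/mol barrier above the minimum at the reactant end of the path, in electronic energy at ωB97M-V/def2-TZVP//B3LYP-D3(BJ)/def2-SVP in the gas phase.

Now the method. I hold the geometries fixed and swap only the energy evaluation. On the geometries optimised at B3LYP-D3(BJ)/def2-SVP, the saddle point's and those of the minima on both sides, the barrier in electronic energy above the reactant at its lowest located minimum in the gas phase comes to 12.9 kcal/mol at B3LYP-D3(BJ)/def2-SVP, 14.2 kcal/mol at B3LYP-D3(BJ)/6-31G(d), 24.4 kcal/mol at M06-2X/def2-TZVP, 19.4 kcal/mol at ωB97X-D/def2-SVP and 23.1 kcal/mol at ωB97M-V/def2-TZVP.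

I take the shifts one at a time. With B3LYP-D3(BJ)/def2-SVP as the reference, B3LYP-D3(BJ)/6-31G(d)//B3LYP-D3(BJ)/def2-SVP gives a barrier, counted from the reactant at its lowest located minimum, that is 1.3 kcal/mol higher, in electronic energy in the gas phase. Next, with B3LYP-D3(BJ)/def2-SVP as the reference, ωB97X-D/def2-SVP//B3LYP-D3(BJ)/def2-SVP gives a barrier, counted from the reactant at its lowest located minimum, that is 6.5 kcal/mol higher, in electronic energy in the gas phase. Then, with B3LYP-D3(BJ)/def2-SVP as the reference, M06-2X/def2-TZVP//B3LYP-D3(BJ)/def2-SVP gives a barrier, counted from the reactant at its lowest located minimum, that is 11.5 kcal/mol higher, in electronic energy in the gas phase.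

Where does the step lead? The step ends with a reaction energy that comes to -17.3 kcal/mol between the minima at the two ends of the path, in electronic energy at ωB97M-V/def2-TZVP//B3LYP-D3(BJ)/def2-SVP in the gas phase. I also note a reaction energy that comes to -25.5 kcal/mol between the minima at the two ends of the path, in electronic energy at B3LYP-D3(BJ)/def2-SVP in the gas phase.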